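The question is this: in the reaction `[CH2:3]=[CH2:1].C[CH:7](O)[CH:4](N)O>>[CH3:1][CH3:3].C/[C:7](O)=[C:4](/N)O`, how high is the barrier, and how far does its number differ from one level of theory to another?

The bonds C1-H4 and C3-H7 have to form, and the bonds C4-H4 and C7-H7 have to break. C4-C7 rises to a double bond, and C1-C3 drops to a single bond. Read from the structures, H4 leaves C4, which also carries an amino group and a hydroxyl group, and H7 leaves C7, which also carries a methyl group and a hydroxyl group. The two hydrogens land on the methylene ends of ethene, the former H4 on C1 and the former H7 on C3, and ethene becomes ethane. The oxygen and nitrogen atoms keep the bonds they have. All six bond changes belong to the same step, and at the saddle point the reacting atoms form a ring of six atoms: C1, H4, C4, C7, H7 and C3.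

The saddle point and the minima on both sides were optimised at B3LYP-D3(BJ)/def2-SVP in the gas phase. Every other level here is a single point on those geometries: first B3LYP/def2-SVP, then M06-2X/def2-TZVP. Three questions stay open. What does each of these two levels do to the barrier? How high is the barrier at each of the three levels? What reaction energy belongs to each?

For the answers, energies are given in electronic energy at B3LYP-D3(BJ)/def2-SVP in the gas phase, unless something else is named, and a barrier is counted from the separated molecules. The shifts come in the order just named. Set against B3LYP-D3(BJ)/def2-SVP, B3LYP/def2-SVP//B3LYP-D3(BJ)/def2-SVP raises the barrier, counted from the separated molecules, by 4.9 kcal/mol, both in electronic energy in the gas phase. For the second single point, set against B3LYP-D3(BJ)/def2-SVP, M06-2X/def2-TZVP//B3LYP-D3(BJ)/def2-SVP raises the barrier, counted from the separated molecules, by 11.8 kcal/mol, both in electronic energy in the gas phase. With the shifts stated, the barriers themselves stand in the same order of levels. In the calculation, keeping the structures of the saddle point and of the minima on both sides as B3LYP-D3(BJ)/def2-SVP gave them, the barrier in electronic energy above the separated molecules in the gas phase is 41.5 kcal/mol at B3LYP-D3(BJ)/def2-SVP, 46.4 kcal/mol at B3LYP/def2-SVP and 53.3 kcal/mol at M06-2X/def2-TZVP.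

What remains is the energy between the two sides of the reaction, the starting pair on the left and ethane with its partner on the right. The calculation arrives at a reaction energy of -10.1 kcal/mol in electronic energy between the separate, relaxed molecules of the two sides at B3LYP-D3(BJ)/def2-SVP in the gas phase. Next comes a reaction energy of -11.1 kcal/mol in electronic energy between the separate, relaxed molecules of the two sides at B3LYP/def2-SVP//B3LYP-D3(BJ)/def2-SVP in the gas phase. The last of the three is a reaction energy of -6.5 kcal/mol in electronic energy between the separate, relaxed molecules of the two sides at M06-2X/def2-TZVP//B3LYP-D3(BJ)/def2-SVP in the gas phase.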